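The structures as drawn are `CC(=O)/[CH:7]=[N+:3](/C)[O-:8].C[C:6](CC#N)=[CH2:5]>>CC(=O)[C@@H:7]1[N:3](C)[O:8][CH2:5][C@@:6]1(C)CC#N`. On the left, C7 carries one hydrogen and an acetyl group, so a carbonyl group stands directly on this carbon. N3, next to it, bears a methyl group and O8, with a formal positive charge on N3 and a formal negative charge on O8. In the other partner, C5 is a methylene end with two hydrogens, and C6 carries no hydrogen at all: it bears a methyl group and a cyanomethyl group, which places the cyano group one carbon away from C6.

The step drawn here, read from left to right, is a 1,3-dipolar cycloaddition of a nitrone to an alkene.

Two new bonds form, C7-C6 and O8-C5, and these close a five-membered ring of C7, N3, O8, C5 and C6. C7-N3 drops to a single bond, and C6-C5 drops to a single bond. The formal charges on N3 and O8 are gone on the right. C6 there has four carbon neighbours, and C7 keeps its hydrogen and its acetyl group.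

For the energies, the setting, unless another is named: electronic energy, B3LYP-D3(BJ)/def2-SVP, the gas phase, with a barrier measured from the complex of the two partners. For the bonds, bond orders are Wiberg bond orders in the IAO basis.

Where does the transition state lie? The transition state comes at 53% of the stretch of the path in which the bonds change. The atoms to look at there are C7 with C6, and O8 with C5: 53% into the stretch of the path in which the bonds change, the electronic energy at B3LYP-D3(BJ)/def2-SVP in the gas phase stands at 24.8 kcal/mol above the complex of the two partners; C7-C6 is 2.24 Å long (bond order 0.38), O8-C5 is 1.94 Å long (0.47). In this optimised structure the reacting atoms form a ring of five atoms. The arrangement is exo, and the carbonyl group on C7 is s-trans, its oxygen on the side of its bond to C7 away from the double bond C7-N3.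

How high is the barrier? The calculation arrives at a barrier that comes to 24.8 kcal/mol in electronic energy above the complex of the two partners at B3LYP-D3(BJ)/def2-SVP in the gas phase. Beside it stands a barrier that comes to 27.3 kcal/mol in electronic energy above the complex of the two partners at ωB97M-V/def2-TZVP//B3LYP-D3(BJ)/def2-SVP in the gas phase.

How far have the two forming bonds come at the transition state? At the transition state the two forming bonds stand, on average, at 44% of their change in bond order; under 40% counts as early and over 60% as late, so it is central; the per cent of the stretch measures something else, the place on the way.

Along the path the bonds change in one stage. Then look once again at C7-C6 and O8-C5: 97% into the stretch of the path in which the bonds change, the electronic energy at B3LYP-D3(BJ)/def2-SVP in the gas phase stands at 1.1 kcal/mol below the complex of the two partners; C7-C6 is 1.73 Å long (bond order 0.86), O8-C5 is 1.47 Å long (0.93).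

From the point at 97% of that stretch the energy has 11.2 kcal/mol yet to fall to the minimum at the product end of the path. The step has a -12.3 kcal/mol reaction energy in electronic energy between the minima at the two ends of the path at B3LYP-D3(BJ)/def2-SVP in the gas phase.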